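`CC[C:3]#[N+:5][O-:9].[CH2:7]=[S:8]`

One group is all that separates these two reactions: C7 carries a hydrogen in one member and a methyl group in the other. What has to be known before anything can be claimed? The structures come at the start of that. The hydrogen member is drawn as `CC[C:3]#[N+:5][O-:9].[CH2:7]=[S:8]>>CC[C:3]1=[N:5][O:9][CH2:7][S:8]1`, and the methyl member as `CC[C:3]#[N+:5][O-:9].C[CH:7]=[S:8]>>CC[C:3]1=[N:5][O:9][C@H:7](C)[S:8]1`.

In both reactions C3-S8 forms and O9-C7 forms, and the product has a ring of five atoms: C3, N5, O9, C7 and S8. S8-C7 drops to a single bond, and C3-N5 drops from a triple to a double bond. The varied group stands directly on C7, an atom that gains a bond.

Three questions are open. Does the group alter the barrier, and in which direction? Does anything change at the transition state? Does the end of the path differ?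

The barrier needs a definition of its own: unless something else is named, an energy here is an electronic energy at ωB97M-V/def2-TZVP on geometries from B3LYP-D3(BJ)/def2-SVP in the gas phase and a barrier is counted from the separated molecules. In the calculation, from the hydrogen member to the methyl member the barrier in electronic energy above the separated molecules at ωB97M-V/def2-TZVP//B3LYP-D3(BJ)/def2-SVP in the gas phase goes up by 1.2 kcal/mol, from 0.6 kcal/mol to 1.8 kcal/mol. Does the direction of that gap hang on the method? For comparison, the barrier in electronic energy above the separated molecules at B3LYP-D3(BJ)/def2-SVP in the gas phase for the methyl member, -1.6 kcal/mol, is higher than that for the hydrogen member, -2.7 kcal/mol.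

What is there to see at the transition states? Progress and charge need defining as well: by bond order is meant the Wiberg bond order in the IAO basis, by charge the IAO charge, at B3LYP-D3(BJ)/def2-SVP. The group stands on C7. The bond to ask about is O9-C7, and then C3-S8. Has one of them moved on from the other in either member? The computed structures answer plainly: C3-S8 and O9-C7 are about equally far along at the transition state of the hydrogen member, and O9-C7 and C3-S8 are about equally far along at the transition state of the methyl member. Where on the path do these structures stand? Here, the transition state is early in both members.

A sceptic still has to check the average progress of the forming bonds, the atoms C3 and O9, and how evenly the bonds change. The two members are about the same in the mean share of their change in bond order that the two forming bonds have made, the charge on C3, the charge on O9 and the synchronicity, all at the transition state.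

What about the end of the path, the relaxed product against the separated molecules? The reaction energy in electronic energy between the separate, relaxed molecules of the two sides at ωB97M-V/def2-TZVP//B3LYP-D3(BJ)/def2-SVP in the gas phase for the hydrogen member, -50.4 kcal/mol, is lower than that for the methyl member, -49.1 kcal/mol.

That leaves the two atoms of the carbon-sulfur double bond. What charge sits on the carbon that bears the group? The charge on C7 at the transition state of the hydrogen member, -0.32 e, is more negative than that at the transition state of the methyl member, -0.15 e. And on the sulfur at its other end? The charge on S8 at the transition state of the hydrogen member, -0.07 e, is more positive than that at the transition state of the methyl member, -0.11 e.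

Does the charge on S8 go along with the barrier here?

In this pair the lower barrier in electronic energy above the separated molecules at ωB97M-V/def2-TZVP//B3LYP-D3(BJ)/def2-SVP in the gas phase goes with the less negative charge on S8 at the transition state.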